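The forecaster's first thought on seeing `C[O:3][C:1](C)(O)[CH2:5][NH:8]C>>C[O:3][CH2:5][C:1](C)(O)[NH:8]C` was that O3 would move from C1 to C5 while N8 would move the other way. The drawing supports a plain reading of the atoms. C1 carries a methyl group, a hydroxyl group and the methoxy oxygen O3, and the methylene carbon C5 carries the methylamino nitrogen N8. The bonds C1-N8 and C5-O3 form, and the bonds C1-O3 and C5-N8 break.

The forecaster reasoned that two heteroatoms crossing one carbon-carbon bond in a four-centre array would suffer poor orbital overlap. It assumed that no catalyst, external nucleophile or proton shuttle would be there to help. The forecaster thought that the lone pair of the hydroxyl group on C1 would assist as C1-O3 stretched. It argued that N8 would bond to C1 as a good nucleophile, and that O3 would attack C5 as a weaker one. Such push-pull character should lower the cost of the shift, but the forecaster pictured the step as a heterolysis only partly repaid by bond formation. The forecaster inferred a figure for the barrier from this balance. The forecaster judged the hemiketal with its amine arm and the hemiaminal with its ether arm to be of comparable stability. It concluded that the step would be roughly thermoneutral, and that the transition state should stand near the middle of the path. The forecaster expected C1-N8 and C1-O3 to be stretched to a like extent at that point.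

Now to the calculation. Energies are given in electronic energy at ωB97M-V/def2-TZVP//B3LYP-D3(BJ)/def2-SVP in the gas phase, unless something else is named, and a barrier is counted from the minimum at the reactant end of the path. The climb from the reactant comes out as a barrier of 88.4 kcal/mol in electronic energy above the minimum at the reactant end of the path at ωB97M-V/def2-TZVP//B3LYP-D3(BJ)/def2-SVP in the gas phase. The blind forecast of 48.0 kcal/mol for the barrier in electronic energy above the minimum at the reactant end of the path at ωB97M-V/def2-TZVP//B3LYP-D3(BJ)/def2-SVP in the gas phase lies 40.4 kcal/mol under the calculated value. Between the two ends, the calculation reports an 8.5 kcal/mol reaction energy in electronic energy between the minima at the two ends of the path at ωB97M-V/def2-TZVP//B3LYP-D3(BJ)/def2-SVP in the gas phase. At this level and between these minima, the step is more uphill than the roughly thermoneutral one that the forecaster expected.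

The path runs in one stage, and the saddle point on it has a single imaginary frequency of 618i cm-1. The new bond to C1 comes next, with C1-N8 at 1.47 Å at the product end of the path in the finished molecule and C1-N8 at 1.74 Å at the transition state in the optimised saddle structure. The forecast of 2.05 Å for C1-N8 is 0.31 Å longer than the calculated value. The drawn reactant has C1-O3 at 1.41 Å at the reactant end of the path, and the saddle structure has C1-O3 at 2.42 Å at the transition state. The forecast of 2.00 Å for C1-O3 is 0.42 Å shorter than the calculated value. The two bonds at C5 complete the geometry, with C5-O3 at 2.19 Å and C5-N8 at 1.63 Å. C1-O3 at the transition state, 2.42 Å, is longer than C5-O3, 2.19 Å.

The motion across the barrier can be read from the imaginary mode. C5-O3 makes up 33% of the stretching of the four forming and breaking bonds in the imaginary mode, and C1-O3 makes up 12% of the stretching of the four forming and breaking bonds in the imaginary mode.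

Electronic structure gives a second view of the same saddle point. By bond order is meant the Wiberg bond order in the IAO basis, by charge the IAO charge, at B3LYP-D3(BJ)/def2-SVP. For the two bonds being made, the saddle structure has C1-N8 with a bond order of 0.58 at the transition state and C5-O3 with a bond order of 0.18. For the other two, it has C1-O3 with a bond order of 0.06 and C5-N8 with a bond order of 0.71. On the migrating oxygen, the calculation has O3 with a charge of -0.41 e at the reactant end of the path and O3 with a charge of -0.76 e at the transition state. The migrating nitrogen has N8 with a charge of -0.40 e at the reactant end of the path and N8 with a charge of -0.30 e at the transition state.

Those bond orders can also be expressed as progress. C1-O3 stands at 96% of its change in bond order, and C1-N8 stands at 60% of its change in bond order. C5-N8 stands at 31% of its change in bond order, and C5-O3 stands at 16% of its change in bond order. Across the four bonds, the calculation gives a synchronicity of 0.64 at the transition state. On average the four forming and breaking bonds stand at 51% of their change in bond order at the transition state. On the position of the saddle point along the path, the blind forecast that the transition state would be central holds: this is a central transition state.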